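Student: What happens to the bonds in `O=[S@@:8]1[CH2:5][CH:4]=[CH:6][C@@H:3](C2CC2)[O:1]1>>O=[S:8]=[O:1].C1CC1/[CH:3]=[CH:6]/[CH:4]=[CH2:5]`, and what barrier does the step have?

Tutor: Two bonds have to break: C5-S8, between the sulfur and a methylene carbon, and C3-O1, between the ring oxygen and the carbon that bears the cyclopropyl group. The step drawn here, read from left to right, is a retro-hetero-Diels-Alder loss of sulfur dioxide from a sultine to a diene. The reactant, `O=[S@@:8]1[CH2:5][CH:4]=[CH:6][C@@H:3](C2CC2)[O:1]1`, is a ring of six atoms, running S8, O1, C3, C6, C4, C5 and back to S8. S8 carries an oxygen outside the ring as well as O1 and C5, and C3 carries one hydrogen beside its cyclopropyl group. C4 and C6 share the ring's double bond, and S8 and C3 are both drawn as stereocentres. O1-S8 rises to a double bond, and S8 now bears two doubly bonded oxygens in sulfur dioxide, `O=S=O`. C5-C4 and C6-C3 each rise to a double bond and C4-C6 drops to a single bond, giving the open diene `[CH2:5]=[CH:4]/[CH:6]=[CH:3]/C1CC1`, with C5 as its terminal methylene and C3 as the cyclopropyl-bearing end. In this class one molecule passes through the saddle point; level, geometries and harmonic frequencies: B3LYP-D3(BJ)/def2-SVP, gas phase; both barriers count from the reactant at its lowest located minimum. The zero-point energy is the vibrational energy left at absolute zero; the saddle point's share less the starting point's is added to the electronic barrier. The electronic barrier of this step, 16.2 kcal/mol, becomes 14.7 kcal/mol with zero-point energy: the correction amounts to -1.5 kcal/mol. Four in five of 324 counted steps of the class show a correction from -1.9 kcal/mol to -1.5 kcal/mol, median -1.7 kcal/mol; this step's correction lies at the upper end of that range. To estimate a further step of this class, take 1.7 kcal/mol off its electronic barrier and expect to be within 0.2 kcal/mol, as for at least four in five counted steps. 16.2 kcal/mol less 1.7 kcal/mol leaves 14.5 kcal/mol; computed: 14.7 kcal/mol; the gap, 0.2 kcal/mol, lies inside the margin.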